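In `C[S@:6](=O)[O:7][CH2:1][C:8](c1ccncc1)=[CH2:2]>>C[S:6](=O)([CH2:2][C:8](c1ccncc1)=[CH2:1])=[O:7]` the bond to be made is C2-S6 and the bond to be broken is C1-O7. The step drawn here, read from left to right, is a [2,3] rearrangement of an allyl sulfinate to an allyl sulfone. In the reactant, S6 is a stereocentre as drawn and carries three groups: a methyl group, a doubly bonded oxygen and the singly bonded oxygen O7. O7 is bonded to the methylene carbon C1, and C1 is joined to C8. C8 carries a pyridine ring, attached through the ring carbon opposite the nitrogen, and a double bond to the terminal methylene carbon C2. At the saddle point the reacting atoms S6, O7, C1, C8 and C2 form a ring of five atoms. In the product, C2 is a methylene group between S6 and C8, as C2-C8 drops to a single bond. S6 bears the methyl group, C2 and two doubly bonded oxygens, as O7-S6 rises to a double bond. C1 is now the terminal methylene carbon, as C8-C1 rises to a double bond. Barriers from the reactant at its lowest located minimum, in electronic energy, in the gas phase, on geometries optimised at B3LYP-D3(BJ)/def2-SVP. The barrier of this step: 38.1 kcal/mol at B3LYP/def2-SVP; 36.4 kcal/mol at B3LYP-D3(BJ)/def2-SVP; the move, -1.7 kcal/mol. Its class, 98 steps computed alike, has a median of -1.2 kcal/mol for that change, with eight of ten from -2.2 kcal/mol to +0.3 kcal/mol: this step lies inside that span. In size the class's median move, -1.2 kcal/mol, stays under the allowance, so the allowance matters more; the barrier at B3LYP-D3(BJ)/def2-SVP of a next step computed alike is estimated by its barrier at B3LYP/def2-SVP with the class's median added, give or take 1.5 kcal/mol: no fewer than eight of ten counted steps lay within the allowance. The bare distance between this step's two barriers is 1.7 kcal/mol; the sum with the median is 36.9 kcal/mol, 0.5 kcal/mol the distance left: within the allowance. This step is itself among the 98 steps counted.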